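Read the groups off the drawing: `COC(=O)[C@:2]12C[C@H](SC)[C@H:7]([CH:5]=[CH:9]1)[O:6][C:8]2=O>>COC(=O)[C:2]1=[CH:9][CH:5]=[CH:7][C@@H](SC)C1.O=[C:8]=[O:6]`. C2 carries the ester group and holds C8, the carbonyl carbon of the lactone bridge. C7 holds the bridge oxygen O6 and sits beside C5. C5 and C9 share the ring double bond, and C9 is joined to C2. The methylthio group stands on the ring carbon next to C7. Which bonds must go? C2-C8 breaks and C7-O6 breaks, so C8 and O6 leave as carbon dioxide. In the ring, C2-C9 rises to a double bond, C5-C7 rises to a double bond and C9-C5 drops to a single bond; in the departing bridge, O6-C8 rises to a double bond. As drawn, from left to right, this step is a retro-Diels-Alder loss of carbon dioxide from the bicyclic adduct of a 2-pyrone and an alkene.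

What could you say before any calculation? The forecaster reasoned that a stretching C7-O6 would be polar and that C7 would spread its positive character over the allyl system. It expected the ester group to take up the electron density left on C2. The forecaster thought C2-C8 less polar and stronger, so it expected C7-O6 to change before C2-C8. Both bonds should still break in one motion, with a single saddle and no intermediate. The forecaster pictured the transition state roughly midway between the two ends, with both bonds partly cleaved. The forecaster reasoned that a cyclohexadiene product would offer no strong pull, and it expected the stability of carbon dioxide to keep the barrier moderate.

Now walk the path with me. Unless something else is named, an energy here is an electronic energy at B3LYP-D3(BJ)/def2-SVP in the gas phase, and a barrier is counted from the minimum at the reactant end of the path. Charges are IAO charges and bond orders are Wiberg bond orders in the IAO basis. Keep your eye on C2-C8 and C7-O6: at 4% of the stretch of the path in which the bonds change the electronic energy at B3LYP-D3(BJ)/def2-SVP in the gas phase is 7.6 kcal/mol above the minimum at the reactant end of the path, with C2-C8 at 1.55 Å (bond order 0.88), C7-O6 at 1.64 Å (0.79).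

Where does the transition state lie? The transition state lies at 50% of the stretch of the path in which the bonds change. The blind forecast that the transition state would be central holds: judged by how far the bond changes have come at the transition state, 53% on average (under 40% early, over 60% late), the transition state is central; the per cent of the stretch says where it lies on the way, which is another measure.

Do the two bonds change together or one after the other? C7-O6 reaches half of its change at 37% of the stretch of the path in which the bonds change, and C2-C8 reaches half of its change at 58% of that stretch. The sequence: the blind forecast that C7-O6 would change before C2-C8 along the path holds: along the path C7-O6 changes before C2-C8.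

How many stages does the path have? The forecast that the path would run in one stage holds: the path has a single stage.

How high is the saddle? The calculation gives a 33.1 kcal/mol barrier in electronic energy above the minimum at the reactant end of the path at ωB97M-V/def2-TZVP//B3LYP-D3(BJ)/def2-SVP in the gas phase. Next comes a 25.8 kcal/mol barrier in electronic energy above the minimum at the reactant end of the path at B3LYP-D3(BJ)/def2-SVP in the gas phase. The blind forecast of 31.0 kcal/mol for the barrier in electronic energy above the minimum at the reactant end of the path at B3LYP-D3(BJ)/def2-SVP in the gas phase lies 5.2 kcal/mol over the calculated value.

Look once more at C2-C8 and C7-O6: at 95% of the stretch of the path in which the bonds change the electronic energy at B3LYP-D3(BJ)/def2-SVP in the gas phase is 5.9 kcal/mol above the minimum at the reactant end of the path, with C2-C8 at 2.36 Å (bond order 0.09), C7-O6 at 2.41 Å (0.03). The point at 95% of that stretch is not the path's end: its energy stands 23.3 kcal/mol above the minimum at the product end of the path. The step shows a reaction energy of -17.4 kcal/mol in electronic energy between the minima at the two ends of the path at B3LYP-D3(BJ)/def2-SVP in the gas phase.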